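`C[C:5]1=[CH:9][CH2:3][S:8](=O)(=O)[CH2:7][CH:4]=[C:1]1Br`

Start with the bonds: C3-S8 and C7-S8 have to break, in the step `C[C:5]1=[CH:9][CH2:3][S:8](=O)(=O)[CH2:7][CH:4]=[C:1]1Br>>C/[C:5]([CH:9]=[CH2:3])=[C:1](\Br)[CH:4]=[CH2:7].O=[S:8]=O`. As drawn, from left to right, this step is a cheletropic loss of sulfur dioxide from a 2,7-dihydrothiepine 1,1-dioxide to a hexa-1,3,5-triene whose middle double bond is cis along the chain. In the triene that forms, the chain runs cis through the middle double bond, so the two other groups on that bond, one of them a methyl group, stand cis to each other; whether the bond is labelled E or Z depends only on the priority ranks of its groups.

Now read the drawing with me. The ring has seven atoms, six carbons and one sulfur. S8 carries two oxygens, C5 carries the methyl group and C1 carries the bromine. C3 and C7 are the two methylene carbons, one on each side of S8.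

What happens to the carbon chain? C9-C5 and C1-C4 drop to single bonds, whereas C3-C9, C5-C1 and C4-C7 rise to double bonds. That leaves you with some open questions. Is there an intermediate to look for? How long are the two carbon-sulfur bonds at the saddle point? How high is the climb, and where does the step end?

Take the intermediate. In the calculation, the path has a single stage, and the saddle point has a single imaginary frequency of 251i cm-1.

Next, the lengths. You begin with C3-S8 at 1.85 Å at the reactant end of the path and C7-S8 at 1.85 Å. The optimised saddle point has lengths of 2.33 Å for C3-S8 and 2.45 Å for C7-S8 at the transition state.

How far have these bonds come? To answer that, you need a definition: the bond orders are of Wiberg's kind, in the IAO basis and the charges are IAO charges, at B3LYP-D3(BJ)/def2-SVP. The transition state has C3-S8 with a bond order of 0.29 at the transition state and C7-S8 with a bond order of 0.22. The two breaking bonds have made 66% of their change in bond order on average. Where between reactant and product does that put it? The transition state is late.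

And the carbon chain? Look at C3-C9 with a bond order of 1.50 at the transition state, C5-C1 with a bond order of 1.45 and C4-C7 with a bond order of 1.55. The other two bonds of the chain show C9-C5 with a bond order of 1.31 and C1-C4 with a bond order of 1.31.

What about the sulfur atom itself? Set 1.90 e on S8 at the reactant end of the path beside 1.47 e on S8 at the transition state.

Now you can turn to the energy. For everything that comes next, the level is ωB97M-V/def2-TZVP//B3LYP-D3(BJ)/def2-SVP in the gas phase, the energies are given in electronic energy and a barrier is counted from the minimum at the reactant end of the path, unless something else is named. How high is the climb? The step costs a 38.7 kcal/mol barrier in electronic energy above the minimum at the reactant end of the path at ωB97M-V/def2-TZVP//B3LYP-D3(BJ)/def2-SVP in the gas phase. And where does it end? The step finishes with a reaction energy that comes to 23.3 kcal/mol in electronic energy between the minima at the two ends of the path at ωB97M-V/def2-TZVP//B3LYP-D3(BJ)/def2-SVP in the gas phase.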